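In `C1O[C@H]1[CH2:3][C:1]#[N:5]>>C1O[C@H]1[CH2:3][N+:5]#[C-:1]`, N5-C3 forms and C1-C3 breaks. What changes in this step is this: a carbon-nitrogen bond forms and a carbon-carbon bond breaks; the class of this step holds steps that start from one molecule, taken from two public data sets and computed anew, that share one pattern of such changes with it. The class takes in which changing bonds share an atom and leaves out all else in a structure; in size the members go up to 10 non-hydrogen atoms.

What is the starting molecule? The reactant `[N:5]#[C:1][CH2:3][C@H]1CO1` is a nitrile: a cyano group joined through a methylene group to a three-membered ring of two carbons and one oxygen. It carries no formal charge. In the cyano group, C1 has a triple bond to N5 and a single bond to C3, and N5 has no other neighbour.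

What stands at C3? This is the methylene carbon, with two hydrogens, and its remaining bond runs to a ring carbon. That ring carbon bears one hydrogen and is the one stereocentre of the molecule.

Where do the two changes meet? C3 is the atom common to both.

What is new in the product? The product `[C-:1]#[N+:5][CH2:3][C@H]1CO1` is an isocyanide, an isomer of the reactant, and its new bond is N5-C3. N5 now bears a formal positive charge. C1 now bears a formal negative charge and is bonded to N5 alone.

Counted from the minimum at the reactant end of the path: electronic energies, gas phase, geometries from B3LYP-D3(BJ)/def2-SVP throughout.

The barrier of this step: 59.4 kcal/mol at M06-2X/def2-TZVP; 58.6 kcal/mol at ωB97M-V/def2-TZVP; the move, -0.8 kcal/mol. The class's own record, 297 steps computed alike: a median move of -0.6 kcal/mol, eight of ten from -1.4 kcal/mol to +2.3 kcal/mol: this step lies inside that span. The class's median move, -0.6 kcal/mol, is smaller than the allowance, so it is the allowance that counts; take the barrier at M06-2X/def2-TZVP of a next step computed alike and add the median of its class; the barrier at ωB97M-V/def2-TZVP should lie within 2.9 kcal/mol of that: it held in eight of ten or more of these steps. This step's own barriers, 59.4 kcal/mol at M06-2X/def2-TZVP and 58.6 kcal/mol at ωB97M-V/def2-TZVP, differ by 0.8 kcal/mol; the sum with the median, 58.8 kcal/mol, is 0.2 kcal/mol off, within the allowance. The 297 steps counted include this step.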